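Faced with `CC1(C[S@+:2](CCOC(=O)N2CCN(c3cc4c(cc3F)c(=O)c(C(=O)[O-])cn4C3CC3)CC2)[O-:1])COC1.[CH3:4][Br:8]>>CC1(C[S@+:2](CCOC(=O)N2CCN(c3cc4c(cc3F)c(=O)c(C(=O)[O-])cn4C3CC3)CC2)[O:1][CH3:4])COC1.[Br-:8]`, the forecaster pictured the sulfoxide oxygen O1 attacking C4 and expelling bromide. The drawing shows a substitution of halide by an anion. In the substrate O1 is bonded to S2, with a formal negative charge on O1 and a formal positive charge on S2. In the product O1 is bonded to both S2 and C4, and bromide stands apart as an anion. As drawn, O1-C4 forms and C4-Br8 breaks. The substrate also holds a four-membered oxetane ring bearing a methyl group and a six-membered ring with two nitrogens. A carboxylate stands on the fluorinated quinolone at the far end of the chain.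

The forecaster judged the methyl carbon accessible and bromide a good leaving group. It thought the sulfoxide oxygen a modest nucleophile. The forecaster reasoned that only the attraction of the developing sulfonium centre would stabilise the departing bromide. The oxetane arm was thought to matter little. The forecaster expected a small net effect from the carboxylate, perhaps a modest lowering of the barrier. The forecaster reasoned that the step should be uphill and that charge separation must be well advanced before bromide could leave. The carbon-bromine bond should then be greatly stretched at the saddle point, and the forming oxygen-carbon bond should be fairly short.

The source of geometries and energies is a neural network potential, OrbMol v2. For all that follows, gas-phase electronic energy is meant, counted from the complex of the two partners, if nothing else is said. How high does the barrier stand? The calculation yields a barrier that comes to 29.0 kcal/mol. The blind forecast of 31.0 kcal/mol for the barrier came out 2.0 kcal/mol too high. Wiberg bond orders and charges were computed with GFN2-xTB. How far have the bonds changed at the saddle point? The computed structure shows a bond order of 0.43 for O1-C4 in the transition state, a bond order of 0.45 for C4-Br8 and a bond order of 1.49 for S2-O1. The substrate has given up charge at the transition state, and the bromomethane has taken up charge at the transition state. Turning to the breaking bond, the computed geometries set a C4-Br8 distance of 1.95 Å in the path's first minimum beside C4-Br8 of length 2.60 Å at the transition state. The forecast of 2.50 Å for C4-Br8 turned out 0.10 Å too short. For the forming bond, the optimised structures place an O1-C4 distance of 1.47 Å in the path's last minimum beside O1-C4 at 1.84 Å at the saddle. The forecast of 1.90 Å for O1-C4 proved 0.06 Å too long. The path started from a single starting conformer. The potential imitates ωB97M-V in def2-TZVPD.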